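A ketone group and a charged carbon-oxygen group sit side by side on one ring carbon in the step `[H]/[O+:3]=[C-:1]\[CH:7]1C(O)=CC[C:5]1=O>>O=[C:5]1CC=C(O)[CH:7]=[C:1]1[OH:3]`. Sorted by what happens to the bonds, this step stands with steps that start from one molecule, from a public data set, recomputed at one level, in which likewise a carbon-carbon bond forms, a carbon-carbon bond breaks, a carbon-carbon single bond becomes a double bond and a carbon-oxygen double bond becomes a single bond. Of a structure only the changing bonds, and which of them have an atom in common, decide on membership; 10 non-hydrogen atoms is the largest member's size. The reactant is a five-membered ring with one ketone and one enol. C7 is the ring carbon between them: it bears one hydrogen, the ketone carbon C5 on one side, the enol carbon with its hydroxyl group on the other, and, outside the ring, the side carbon C1. C1 has a formal negative charge and is bonded only to C7 and O3, with a double bond to O3. O3 has a formal positive charge and bears a hydrogen. The ring's carbon-carbon double bond runs from the enol carbon to a ring carbon with one hydrogen, and a methylene links that carbon to C5. In this step C1-C5 forms and C5-C7 breaks. C1-O3 drops to a single bond and C1-C7 rises to a double bond. At the saddle point C1, C5 and C7 form a three-membered ring, with O3 outside it. The product has a new six-membered ring, with C1 now between C5 and C7: C1 bears a hydroxyl group, C7 bears a hydrogen, a double bond joins the two, and the formal charges are gone. The two barriers told here count from the minimum at the reactant end of the path; in this class one molecule passes through the saddle point; all at B3LYP-D3(BJ)/def2-SVP in the gas phase, the geometries and harmonic frequencies too. At absolute zero the vibrations still hold energy, the zero-point energy; its change up to the saddle point corrects the electronic barrier. The electronic barrier of this step, 17.7 kcal/mol, becomes 16.9 kcal/mol with zero-point energy: the correction amounts to -0.8 kcal/mol. -1.1 kcal/mol is the median correction over 46 of the class's steps, and -1.9 kcal/mol to -0.7 kcal/mol holds four in five of them; the step told here lies inside that range. The rule to carry over: electronic barrier less 1.1 kcal/mol gives the barrier with zero-point energy, within 0.8 kcal/mol for at least four in five counted steps. For this step the median correction gives 16.6 kcal/mol, the computed barrier 16.9 kcal/mol: a gap of 0.3 kcal/mol, inside the margin.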